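Question: how far along its path does the saddle point of this step lie, and where does that stand among the steps of its class?

At the reactant end of the path, before any bond has started to change, the molecule is the left side of `C[Si](C)(C)[C:5]1=[CH:6][C@H:2]([SiH3:7])[CH:1]=[CH:8]1>>C[Si](C)(C)[C:5]1=[CH:8][C@@H:1]([SiH3:7])[CH:2]=[CH:6]1`. The step drawn here, read from left to right, is a [1,5]-sigmatropic shift of a silyl group around a cyclopentadiene ring.

Read round the reactant, the five ring carbons run C5, C6, C2, C1, C8 and back to C5. Two double bonds are drawn in this ring, C5-C6 and C1-C8, and C2 is the one saturated ring carbon. C2 carries a hydrogen and the silyl group, which is Si7 with its three hydrogens, held by the bond Si7-C2. Its two ring neighbours are C6 and C1, each with one hydrogen and each an end of a double bond. C8 also carries one hydrogen. C5 carries no hydrogen: it bears the trimethylsilyl group, the one substituent on the ring besides the silyl group. C5 is joined to neither C1 nor C2, and stands two bonds away from each of them, through C8 on one side and through C6 on the other.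

In the step the silyl group passes from C2 to the neighbouring ring carbon C1. Si7-C1 forms and Si7-C2 breaks, so one bond forms and one breaks. The double bonds of the ring change places with it: C1-C8 drops to a single bond, C5-C6 drops to a single bond, C2-C6 rises to a double bond and C8-C5 rises to a double bond. In the product C1 is the saturated ring carbon, with its hydrogen and the silyl group, and C2 keeps its hydrogen as a carbon of a double bond. The trimethylsilyl group stays on C5, and C5 remains a carbon of a double bond, now with C8 as its partner. The stereocentre passes from C2 to C1. The two plain structures are written alike except for the mark of handedness at that centre, so the product is the mirror image of the reactant.

Energies are electronic, at B3LYP-D3(BJ)/def2-SVP in the gas phase, counted from the minimum at the reactant end of the path; how far a bond has come means the share made of its change in Wiberg bond order between the path's two ends. The barrier comes to 14.2 kcal/mol, the reaction energy to 0.0 kcal/mol. The saddle point in numbers: Si7-C1 2.15 Å (bond order 0.43) and Si7-C2 2.15 Å (bond order 0.43). At the saddle point the two forming and breaking bonds have come 50% of their way on the mean; its class, 152 steps computed alike, has a median of 51%, with eight of ten from 49% to 54%: this step lies at the lower edge of that span, within a point of its end. Up to a reaction energy of +1.4 kcal/mol, their median, these steps make up the half with the lower reaction energies, with saddle points at a median of 50%; the other half at 52%: in this class the bonds have come less far at the saddle points of the steps with the lower reaction energies; this step is of the half with the lower reaction energies. Three classes computed alike, in the order of their median reaction energies, each with that median and with the median of how far the bonds have come at its saddle points: a 1,3-dipolar cycloaddition of a nitrile ylide to an alkene, 166 steps: -61.9 kcal/mol, 23%; a transfer of two hydrogens from formic acid to a carbonyl group, drawn as one step, 66 steps: -17.7 kcal/mol, 42%; this step's class, 152 steps: +1.4 kcal/mol, 51%. On a next step of this step's class allow for 3 points to either side of the class's median: eight of ten or more of its steps lie within that; less far the lower that next step's reaction energy. At the more reliable ωB97M-V/def2-TZVP the median reaction energy for the 1,3-dipolar cycloaddition of a nitrile ylide to an alkene would be about -70 kcal/mol in place of -61.9 kcal/mol.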